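Step notes. Groups at the reacting atoms, read from `O=c1o[cH:7][c:3](C(F)(F)F)[cH:4][cH:5]1.c1ccc([C:8]#[CH:2])nc1>>O=C1O[C@@H:7]2[C:3](C(F)(F)F)=[CH:4][C@H:5]1[CH:2]=[C:8]2c1ccccn1`: C7 carries the ring oxygen and one hydrogen, C5 carries one hydrogen and is bonded to the lactone carbonyl carbon, C3 next to C7 holds the trifluoromethyl group, C8 holds the pyridine ring through the ring carbon beside its nitrogen, and C2 carries one hydrogen.

As drawn, from left to right, this step is a Diels-Alder reaction of a 2-pyrone with an alkyne.

`O=c1[cH:5][cH:4][c:3](C(F)(F)F)[cH:7]o1` is the pyrone, a six-membered lactone ring. In a Kekulé drawing its diene unit runs C7, C3, C4, C5, with double bonds at C3-C7 and C5-C4 and a single bond at C4-C3. `[CH:2]#[C:8]c1ccccn1` is the alkyne, with its triple bond at C2-C8 and C2 as the terminal carbon. `O=C1O[C@H]2C(c3ccccn3)=C[C@@H]1C=C2C(F)(F)F` is the product, a bicyclic lactone built on a six-membered carbon ring.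

Two bonds are new on the product side: C5-C2 forms between the pyrone and the hydrogen-bearing alkyne carbon, and C7-C8 forms between the oxygen-bearing pyrone carbon and the pyridine-bearing alkyne carbon. No bond breaks as drawn. C3-C7 drops to a single bond, C5-C4 drops to a single bond, C4-C3 rises to a double bond, and C2-C8 drops to a double bond. C5 and C7 are now bridgeheads and are drawn as stereocentres. Three two-atom bridges join them: the carbonyl carbon with the ring oxygen, C3 with C4, and C2 with C8.

By reaction energy is meant the difference between the separate, relaxed molecules of the two sides; one set of geometries, optimised at B3LYP-D3(BJ)/def2-SVP, serves both levels; the energies are electronic, in the gas phase.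

At B3LYP-D3(BJ)/def2-SVP this step's reaction energy is -43.5 kcal/mol; at ωB97M-V/def2-TZVP it is -44.3 kcal/mol, a shift of -0.8 kcal/mol.

In this class, with 389 steps counted, the same change of level shifts the reaction energy by -2.1 kcal/mol in the median, by -3.2 kcal/mol to -1.2 kcal/mol in eight of ten; among those counted, this step lies over that span.

For a further step in this class, its reaction energy at B3LYP-D3(BJ)/def2-SVP less 2.1 kcal/mol stands for the one at ωB97M-V/def2-TZVP; the margin is 1.1 kcal/mol, as far as that span reaches from the median; what the margin covers is the shift's spread among the counted steps, not the error of either level.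

For this step the rule yields -43.5 kcal/mol less 2.1 kcal/mol, that is -45.6 kcal/mol; the value computed at ωB97M-V/def2-TZVP is -44.3 kcal/mol, a gap of 1.3 kcal/mol, outside the margin.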